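Groups on the reacting atoms, straight from the drawing: `C[S:2][O:4][C:9]1([C:1]#[C:8]CC#N)CCC1>>C[S@@:2](=[O:4])[C:8](CC#N)=[C:1]=[C:9]1CCC1` is the cyanomethyl member. S2 carries a methyl group and is bonded to O4, and O4 sits on C9. C9 is one corner of a four-membered carbon ring and also holds the alkyne carbon C1. C1 is triple-bonded to C8, and C8 carries the cyanomethyl group, a methylene with a cyano group on it. The other member, `C[S:2][O:4][C:9]1([C:1]#[C:8]c2c(F)c(F)c(F)c(F)c2F)CCC1`, has a pentafluorophenyl group in that place, with a ring carbon bonded directly to C8. Everything else is drawn alike.

In the step, C8-S2 forms and C9-O4 breaks. O4-S2 rises to a double bond, C1-C9 rises to a double bond, and C8-C1 goes from triple to double as drawn. That puts the varied group on an atom that gains a bond.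

The forecaster reasoned that sulfur would push electrons onto C8 and leave a partial negative charge there. It argued that a pentafluorophenyl group directly on C8 should disperse that charge through conjugation and induction. The cyanomethyl group was thought to withdraw only inductively across its methylene and to offer no conjugation. The forecaster assumed that conjugation in the aryl alkyne reactant would offset part of the gain. The forecaster expected the pentafluorophenyl member to have the lower barrier, and it guessed a figure for the gap.

What follows is electronic energy at ωB97M-V/def2-TZVP on geometries from B3LYP-D3(BJ)/def2-SVP in the gas phase, with each barrier counted from the minimum at the reactant end of the path, wherever nothing else is named. The blind forecast that the pentafluorophenyl member would have the lower barrier does not hold: the barrier in electronic energy above the minimum at the reactant end of the path at ωB97M-V/def2-TZVP//B3LYP-D3(BJ)/def2-SVP in the gas phase for the cyanomethyl member, 18.6 kcal/mol, is lower than that for the pentafluorophenyl member, 24.6 kcal/mol. Turning to the size of the difference, the blind forecast of 2.0 kcal/mol for the gap by which the pentafluorophenyl member would lie below the other, both barriers taken in electronic energy above the minimum at the reactant end of the path at ωB97M-V/def2-TZVP//B3LYP-D3(BJ)/def2-SVP in the gas phase, came out 8.0 kcal/mol too large. Stated from one member to the other, the barrier in electronic energy above the minimum at the reactant end of the path at ωB97M-V/def2-TZVP//B3LYP-D3(BJ)/def2-SVP in the gas phase of the cyanomethyl member lies 6.0 kcal/mol below that of the pentafluorophenyl member.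

Now the two transition states. The group stands on C8. The bond to ask about next is C8-S2. In the optimised structures, C8-S2 at the transition state of the cyanomethyl member, 2.16 Å, is shorter than that bond at the transition state of the pentafluorophenyl member, 2.30 Å. By bond order is meant the Wiberg bond order in the IAO basis, at B3LYP-D3(BJ)/def2-SVP. Measured that way, the share of its change in bond order that C8-S2 has made at the transition state of the pentafluorophenyl member, 54%, is smaller than that at the transition state of the cyanomethyl member, 64%.

Then the bond that breaks, C9-O4. For its length, C9-O4 at the transition state of the cyanomethyl member, 1.84 Å, is shorter than that bond at the transition state of the pentafluorophenyl member, 1.88 Å. For its change in bond order, the share of its change in bond order that C9-O4 has made at the transition state of the pentafluorophenyl member, 53%, and that at the transition state of the cyanomethyl member, 49%, are about the same.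

Next, how evenly the two bonds change in one member: C8-S2 and C9-O4 are about equally far along at the transition state of the pentafluorophenyl member. Placing the saddle point on the path, the transition state is central in both members.

Now the far ends of the two paths, the products with S2 double-bonded to O4. In the calculation, the reaction energy in electronic energy between the minima at the two ends of the path at ωB97M-V/def2-TZVP//B3LYP-D3(BJ)/def2-SVP in the gas phase for the pentafluorophenyl member, 5.0 kcal/mol, is higher than that for the cyanomethyl member, -0.5 kcal/mol.

Does the C8-S2 distance at the transition state go along with the barrier here?

In this pair the lower barrier in electronic energy above the minimum at the reactant end of the path at ωB97M-V/def2-TZVP//B3LYP-D3(BJ)/def2-SVP in the gas phase goes with the shorter C8-S2 distance at the transition state. By experiment this kind of rearrangement runs downhill, even where a calculation makes it uphill: in solution, propargylic sulfenates as a rule turn wholly into the allenyl sulfoxides.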